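Let us put the reaction on the board: `N(C)(S(=O)(=O)c1cc2ccccc2cc1)[C@@H:3]1CCNC1.[O:8][N:9]1C(=O)c2c(C1=O)cccc2>>c1(S(=O)(=O)N(C)[C:3]2CNCC2)cc2c(cccc2)cc1.c1c2c(ccc1)C([N:9](C2=O)[OH:8])=O`. The substrate is built on a five-membered ring with one nitrogen atom in it, a secondary amine. C3 is a ring carbon that carries H3 and a sulfonamide nitrogen. That nitrogen bears a methyl group and a sulfonyl group with a naphthalene ring on it. One methylene group separates C3 from the ring nitrogen on one side, and two methylene groups separate them on the other. In the phthalimide oxyl, O8 is the radical oxygen on N9, and N9 sits between the two carbonyl groups.

What has to change? The C3-H3 bond breaks and the H3-O8 bond forms. This is a hydrogen atom transfer to the phthalimide N-oxyl radical.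

We have open questions. What does it cost to take H3 off a carbon with these neighbours, and on which side of zero does the step finish? Let us take the geometry first. What does C3-H3 measure in the reactant, and how do the two bonds stand at the transition state? The optimised structure has a C3-H3 separation of 1.10 Å at the start of the path. The saddle point shows 1.31 Å for H3-O8 and 1.27 Å for C3-H3. The product side has H3-O8 at 0.99 Å in the path's last minimum.

N9-O8 is drawn as a single bond on both sides. Does its length stay the same? The computed structures carry an N9-O8 distance of 1.25 Å at the path's start, an N9-O8 distance of 1.32 Å at the transition state and an N9-O8 distance of 1.36 Å at the product end of the path.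

Now we turn to the energies. Here, gas-phase electronic energy is meant, counted from the complex of the two partners. OrbMol v2 (a neural network potential) produced both geometries and energies. The potential imitates ωB97M-V/def2-TZVPD. A small network trained on similar steps at the potential's target DFT level corrected the electronic energies.

How high is the step? The calculation finds an activation barrier of 16.2 kcal/mol. And where does it finish, with the former H3 on O8? The step comes out with a reaction energy of 5.7 kcal/mol from one end of the path to the other, with the products together as one complex. Just one starting conformer and arrangement of the partners was followed. The electronic energies contain no zero-point energy, and a hydrogen moves in this step.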